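The question is which bonds change in this step, and how its computed barrier stands within its class. In `COC(=O)C1(C)CC[C:8](=[O+:3][O-:9])[CH2:5]C1>>COC(=O)[C@@]1(C)CC[C:8]([O:3][OH:9])=[CH:5]C1`, the ring carbon C8 carries the carbonyl oxide: it is double-bonded to O3, which bears a positive formal charge and is joined to O9, which bears a negative one, while the neighbouring ring methylene C5 carries H5.

The step drawn here, read from left to right, is a 1,4-shift of a hydrogen from the syn alkyl group of a carbonyl oxide to its end oxygen.

The reactant `COC(=O)C1(C)CC[C:8](=[O+:3][O-:9])[CH2:5]C1` is a six-membered carbon ring, and the ring carbon opposite C8 bears a methyl group and a methyl ester group. C5 and O9 are linked through C8 and O3. The product `COC(=O)[C@]1(C)C[CH:5]=[C:8]([O:3][OH:9])CC1` is a ring alkene with a hydroperoxide group on C8, in which O3 is bonded to C8 and O9, and O9 bears the former H5. H5 passes from C5 to O9: H5-C5 breaks and H5-O9 forms. C5-C8 rises to a double bond, and C8-O3 drops to a single bond. Both formal charges are absent from the product, and C5 there carries one hydrogen.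

One level serves throughout, B3LYP-D3(BJ)/def2-SVP, and the energies are electronic; the zero of every barrier is the reactant at its lowest located minimum; no structure was relaxed in a solvent model: each such model acts on the gas-phase geometries as they are. In the gas phase this step's barrier is 15.1 kcal/mol; in a conductor-like polarizable continuum model of toluene it is 16.9 kcal/mol: the change of medium shifts the barrier by +1.8 kcal/mol. With 63 steps of this class counted, the barrier shifts by a median of +1.0 kcal/mol, in eight of ten steps by +0.5 kcal/mol to +1.6 kcal/mol; this step does not belong to those counted and lies above that span. Where a further step of this class comes in, the estimate of the barrier in the conductor-like model of toluene is the value in the gas phase plus 1.0 kcal/mol, the margin being 0.6 kcal/mol, the farthest that the span runs from its median; the margin speaks of the shift alone and leaves open whether the continuum model is right; at 0.6 kcal/mol the margin is over half of the median's 1.0 kcal/mol: the rule says which way the barrier shifts rather than how far. Taking this step as the case, 15.1 kcal/mol plus 1.0 kcal/mol is 16.1 kcal/mol, beside 16.9 kcal/mol computed in the conductor-like model of toluene; the two lie 0.8 kcal/mol apart, outside the margin; had nothing been added, 1.8 kcal/mol would lie between the two.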